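Which bonds have to be made and broken in `C=CC[N+:5](=[CH2:2])[O-:8].c1cncc([C:4]#[CH:7])c1>>C=CC[N:5]1[CH2:2][CH:7]=[C:4](c2cccnc2)[O:8]1`, and what barrier does the calculation give for this step among the steps of its class?

The step drawn here, read from left to right, is a 1,3-dipolar cycloaddition of a nitrone to an alkyne.

Two bonds form, C2-C7 and O8-C4. As drawn, no bond breaks. C2-N5 drops to a single bond, and C7-C4 drops to a double bond. N5 and O8 are joined by a single line on both sides of the arrow; what differs there as drawn is the formal charges.

The nitrone `C=CC[N+:5](=[CH2:2])[O-:8]` has a formal positive charge on N5 and a formal negative charge on O8. N5 bears three groups: the methylene carbon C2 through a double bond, O8, and an allyl group. C2 carries two hydrogens and no other substituent. The carbon-carbon double bond of the allyl group is untouched in this step.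

The alkyne `[CH:7]#[C:4]c1cccnc1` is terminal. C7 carries one hydrogen, and C4 carries a pyridine ring, joined at the ring carbon meta to the ring nitrogen. The pyridine ring stands unchanged on the product side.

C2 thus bonds to the hydrogen-bearing alkyne carbon, and O8 to the ring-bearing one. At the saddle point the reacting atoms C2, N5, O8, C4 and C7 form a ring of five atoms.

The product `C=CC[N:5]1[CH2:2][CH:7]=[C:4](c2cccnc2)[O:8]1` contains a new five-membered ring with a double bond between C7 and C4. In it N5 is neutral and keeps the allyl group, C2 is a methylene link to C7, C7 keeps its hydrogen, C4 bears the pyridine ring and O8, and O8 is neutral.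

Both barriers are electronic energies in the gas phase, counted from the separated molecules, on geometries from B3LYP-D3(BJ)/def2-SVP.

At B3LYP-D3(BJ)/def2-SVP this step's barrier is 6.1 kcal/mol, at B3LYP-D3(BJ)/def2-TZVP 10.8 kcal/mol: a move by +4.7 kcal/mol.

Of its class 194 steps are computed alike: for them that move has a median of +4.6 kcal/mol, and eight of ten lie between +3.8 kcal/mol and +5.4 kcal/mol: this step lies inside that span.

Add the class's median to a barrier at B3LYP-D3(BJ)/def2-SVP: in eight of ten or more of these steps the sum lay within 0.8 kcal/mol of the barrier at B3LYP-D3(BJ)/def2-TZVP; on a next step of the class allow for as much.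

This step's own sum, 10.7 kcal/mol, misses its barrier at B3LYP-D3(BJ)/def2-TZVP by 0.1 kcal/mol: within the allowance; taken as it is, the barrier at B3LYP-D3(BJ)/def2-SVP misses that at B3LYP-D3(BJ)/def2-TZVP by 4.7 kcal/mol; this step is itself among the 194 steps counted.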